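Start with the groups on and next to the reacting atoms in `CC[N+:4](=[CH2:3])[O-:8].CS(=O)(=O)/[N:6]=[CH:5]/C>>CC[N:4]1[CH2:3][N:6](S(C)(=O)=O)[C@H:5](C)[O:8]1`. As drawn, from left to right, this step is a 1,3-dipolar cycloaddition of a nitrone to an imine. The left side has two separate molecules. The nitrone carries an ethyl group on N4, a methylene end at C3, and O8 bonded to N4; as drawn, N4 has the formal positive charge and O8 the formal negative one. The imine has a methylsulfonyl group on N6, attached through sulfur, while C5 bears a methyl group and one hydrogen. The right side has one molecule, built around a five-membered ring of N4, C3, N6, C5 and O8 in that order. Two bonds form: C3-N6 joins the methylene end of the nitrone to the imine nitrogen, and O8-C5 joins the nitrone oxygen to the imine carbon. C3-N4 drops to a single bond, and N6-C5 drops to a single bond. The formal charges on N4 and O8 are gone from the product, which is neutral as drawn. C5 is a stereocentre in the product, drawn with one defined configuration. Both levels are run on one set of geometries, from B3LYP-D3(BJ)/def2-SVP; the comparison is of electronic energies in the gas phase; a reaction energy is the difference between the separate, relaxed molecules of the two sides. This step's reaction energy is -19.9 kcal/mol at B3LYP/def2-SVP and -29.6 kcal/mol at B3LYP-D3(BJ)/def2-SVP; that is a shift of -9.7 kcal/mol. Within the class, over 73 counted steps, the median shift is -7.5 kcal/mol, with eight of ten between -8.5 kcal/mol and -6.2 kcal/mol; this step is among those counted and lies under that span. On a further step of the class, the class's rule gives its reaction energy at B3LYP-D3(BJ)/def2-SVP as the one at B3LYP/def2-SVP less 7.5 kcal/mol; the margin is 1.3 kcal/mol, as far as that span reaches from the median; it is the shift's spread that the margin measures: how near either level comes to the true value is another matter. This step by the rule: -19.9 kcal/mol less 7.5 kcal/mol comes to -27.4 kcal/mol; the calculation at B3LYP-D3(BJ)/def2-SVP has -29.6 kcal/mol, 2.2 kcal/mol away, outside the margin.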